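When `C1CC12[CH:8]=[CH:2][CH:6]=[CH:5]2` meets `c1coc(C[CH:3]=[O:9])c1`, how high is the barrier on each of the two paths that join them, endo and exo, and do the two transition states differ in anything beyond that name?

The diene is a five-membered carbon ring with two double bonds, C8-C2 and C6-C5, joined by the single bond C2-C6. The fifth ring atom is a spiro carbon, bonded to both C8 and C5 and shared with a three-membered ring. The aldehyde has a double bond from C3 to O9, and a methylene group links C3 to a furan ring.

Read across the arrow, the reaction is `C1CC12[CH:8]=[CH:2][CH:6]=[CH:5]2.c1coc(C[CH:3]=[O:9])c1>>c1coc(C[C@H:3]2[C@H:8]3C4(CC4)[C@H:5]([CH:6]=[CH:2]3)[O:9]2)c1`. Two bonds form: C8-C3 joins one end of the diene to the carbonyl carbon, and C5-O9 joins the other end to the oxygen. C8-C2 drops to a single bond, C6-C5 drops to a single bond and C3-O9 drops to a single bond, and C2-C6 rises to a double bond. At the transition state the reacting atoms C8, C2, C6, C5, O9 and C3 form a ring of six atoms. In the product the spiro carbon bridges C8 and C5, and the three-membered ring and the furan ring stand unchanged.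

Up to here nothing separates the paths: both make C8-C3 and C5-O9, and both pass through that ring. They go by different names and end in different products. The exo path ends in `c1coc(C[C@H:3]2[C@H:8]3C4(CC4)[C@H:5]([CH:6]=[CH:2]3)[O:9]2)c1`, the endo path in `c1coc(C[C@@H:3]2[C@H:8]3C4(CC4)[C@H:5]([CH:6]=[CH:2]3)[O:9]2)c1`. These two products differ in the configuration at C3, the carbon that bears the furan-carrying methylene group, and nowhere else.

Three questions stand open. Which path has the lower barrier, and by how much? Do the two products lie apart in energy? At each transition state, which of the two new bonds has come further, and do the paths differ there?

The barriers come now. For all that follows, unless something else is named, an energy here is an electronic energy at ωB97M-V/def2-TZVP on geometries from B3LYP-D3(BJ)/def2-SVP in the gas phase and a barrier is counted from the separated molecules. From the endo path to the exo path the barrier in electronic energy above the separated molecules at ωB97M-V/def2-TZVP//B3LYP-D3(BJ)/def2-SVP in the gas phase goes up by 2.4 kcal/mol, from 19.6 kcal/mol to 22.0 kcal/mol. On these barriers, the endo path is favoured over the exo path, of the paths computed.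

The second question concerns the two products, which share every bond and differ at C3. The reaction energy in electronic energy between the separate, relaxed molecules of the two sides at ωB97M-V/def2-TZVP//B3LYP-D3(BJ)/def2-SVP in the gas phase on the endo path, -10.2 kcal/mol, and that on the exo path, -9.7 kcal/mol, are about the same.

The third question goes to the transition states themselves, each a ring of six reacting atoms with C8-C3 and C5-O9 in the making. For how far each bond has changed, the bond orders are of Wiberg's kind, in the IAO basis, at B3LYP-D3(BJ)/def2-SVP. Where along the path does each saddle point stand? The transition state is central in both paths. And which of the new bonds has come further? C8-C3 is further along than C5-O9 at the endo transition state, and at the exo transition state, C8-C3 is further along than C5-O9. Set beside each other, the two paths are about the same in the C8-C3 distance, the C5-O9 distance, the share of its change in bond order that C8-C3 has made and the share of its change in bond order that C5-O9 has made, all at the transition state. The drawn difference between the paths remains the configuration at C3.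

The barriers can also be read at the level that supplied the geometries. The barrier in electronic energy above the separated molecules at B3LYP-D3(BJ)/def2-SVP in the gas phase on the endo path, 16.7 kcal/mol, is lower than that on the exo path, 18.7 kcal/mol.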